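`CC(C)[C@]1(C(=O)N2C[C@@H:1]3C[C@H]2[CH2:2][N:7]3[C:3]([CH:4](C)[CH3:5])=[O:6])CC[C@@H](NC2CCOCC2)C1`

On C3 sit the oxygen O6 and an isopropyl group joined through C4; on N7 sit the bridgehead methine C1 and the methylene C2, both members of a bridged bicycle. A student asks: how high is the way over, and which end wins? Here is the molecule, with the moving part at C3-N7: `CC(C)[C@]1(C(=O)N2C[C@@H:1]3C[C@H]2[CH2:2][N:7]3[C:3]([CH:4](C)[CH3:5])=[O:6])CC[C@@H](NC2CCOCC2)C1`. The motion is a turn around the bond from carbon to nitrogen in a tertiary amide. Every bond stays in place, and the atoms around the axis simply swap sides. Both geometries and energies stem from the neural network potential OrbMol v2.

The forecaster read C3-N7 as an amide bond whose partial double-bond character would be lost at the top, as the lone pair on N7 turned away from the carbonyl and the nitrogen pyramidalized. An ordinary tertiary amide in the gas phase served as the yardstick, and the forecaster then looked for features that would bring the barrier below it. The pinched angle C1-N7-C2 in the strained bicycle already left N7 a little pyramidal, which weakened the resonance that twisting had to give up. The isopropyl group on C3 crowded the planar form, and twisting would relieve that, while the gas phase gave the polar planar form no extra support. For the balance between the ends, the forecaster weighed only the swap of neighbours: at the outset the bulkier methine C1 was pressed against the isopropyl group, and at the finish the slimmer methylene C2 faced it while C1 sat beside the small oxygen. The finish was judged a little more stable, though only by a sliver, as the bicycle pinned its substituents back and the remote amide hardly mattered. At the top, the forecaster pictured C3-N7 stretching toward a single bond to an amine-like nitrogen.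

Now the calculation. The scale is gas-phase electronic energy, from the starting minimum, unless noted. The path begins with a climb of 12.6 kcal/mol in electronic energy to the saddle point. The path was followed from a single initial conformer. The guess for the barrier in electronic energy, 14.0 kcal/mol, turned out 1.4 kcal/mol too high. The same crossing carries a free energy barrier of 12.4 kcal/mol at 298 K (Grimme's treatment of low modes).

Compare the ends next. The end lies 5.9 kcal/mol below the start in electronic energy. In free energy at 298 K, end minus start is -5.5 kcal/mol. The guess for the end minus the start in electronic energy, -0.5 kcal/mol, was 5.4 kcal/mol too high. The finish then sits behind a return barrier of 18.5 kcal/mol in electronic energy.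

Now follow the atoms around the turn. The side of O6 is held by C2 at the outset and by C1 at the finish. At the top C2 and C1 straddle the carbonyl plane and lean toward O6. The dihedral angle O6-C3-N7-C2 goes from about 5° at the outset to 58° at the top and to about -155° at the finish. The torsion angle O6-C3-N7-C1 is about 175° at the outset, -60° at the top and about -5° at the finish. At the outset C3-N7 is 1.36 Å, at the top 1.44 Å, at the finish 1.36 Å. For the axis at the transition state the guess, 1.44 Å, equals what was computed. The sum of the three bond angles at N7 reads about 330° at the top, against 359° at the outset and 355° at the finish. C3-O6 stands at 1.20 Å at the top, against 1.22 Å at the outset and 1.22 Å at the finish. The group joined through C4-C3 turns as well. At the outset the dihedral angle C5-C4-C3-O6 is about 110°, at the top -7°, at the finish about -85°.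

A note on the method. The potential was built to copy ωB97M-V with def2-TZVPD. Keep that origin in mind when reading every figure above, and keep the limit of the path in mind too. Only one of the two paths over the top was computed.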